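We start at the board with the two molecules as drawn: `CC(=O)N[c:8]1o[cH:3][cH:2][cH:6]1` and `c1coc(C[CH:7]=[O:9])c1`. The acetamido compound is a five-membered ring with one oxygen. C8 carries the acetamido nitrogen and is bonded to the ring oxygen. C3 is the other carbon bonded to that oxygen, and it carries only hydrogen. C2 and C6 lie between them, with C2 bonded to C3 and C6 bonded to C8. In the other molecule, C7 is the aldehyde carbon, double-bonded to O9, and a methylene group links it to a second ring of the same kind.

So we have two ring carbons, C8 and C3, and two carbonyl atoms, C7 and O9, which gives two ways to pair them. The meta pairing joins C3 to C7 and C8 to O9, drawn here for the endo meta path: `CC(=O)N[c:8]1o[cH:3][cH:2][cH:6]1.c1coc(C[CH:7]=[O:9])c1>>CC(=O)N[C@:8]12O[C@H:3]([CH:2]=[CH:6]1)[C@H:7](Cc1ccco1)[O:9]2`. The exo meta path forms the same bonds and reaches `CC(=O)N[C@:8]12[CH:6]=[CH:2][C@H:3](O1)[C@H:7](Cc1ccco1)[O:9]2`. In the ortho pairing, C8-C7 forms and C3-O9 forms, giving `CC(=O)N[C@@:8]12[CH:6]=[CH:2][C@@H:3]([O:9][C@@H:7]1Cc1ccco1)O2` on the exo ortho path and `CC(=O)N[C@@:8]12[CH:6]=[CH:2][C@@H:3]([O:9][C@H:7]1Cc1ccco1)O2` on the endo ortho path. Around the two new bonds, C7-O9 drops to a single bond, C3-C2 and C6-C8 drop to single bonds, and C2-C6 rises to a double bond.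

From the structures alone, how should these four paths line up? The forecaster reasoned that the acetamido group on C8 would act as a strong donor. It reasoned that this donor would push the largest occupied-orbital amplitude to the far terminus, C3. The forecaster assumed that C7 would carry the largest empty-orbital amplitude of the aldehyde. The strongest bonding interaction should then be C3 with C7, and the meta paths should have barriers below the ortho ones. The forecaster argued that the ortho paths would put positive charge on C3 with only the ring oxygen to help. In the meta paths that charge would sit on C8 beside the ring oxygen and the amide nitrogen. The forecaster expected that the pendant ring would make attractive contact with the diene in the endo arrangement. Each endo path should then have a barrier below that of its exo partner.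

Energies enter here: energies are given in electronic energy at ωB97M-V/def2-TZVP//B3LYP-D3(BJ)/def2-SVP in the gas phase and a barrier is counted from the separated molecules, unless something else is named. Now the four barriers. The blind forecast that the barriers would rise in the order the endo meta path, the exo meta path, the endo ortho path and the exo ortho path holds as far as the calculation tells them apart: in rising order of the barrier in electronic energy above the separated molecules at ωB97M-V/def2-TZVP//B3LYP-D3(BJ)/def2-SVP in the gas phase: the exo meta path, 16.5 kcal/mol, and the endo meta path, 16.7 kcal/mol, about the same; the endo ortho path, 18.3 kcal/mol; the exo ortho path, 21.8 kcal/mol.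

Look at the two meta paths. The barrier in electronic energy above the separated molecules at ωB97M-V/def2-TZVP//B3LYP-D3(BJ)/def2-SVP in the gas phase of the endo meta path and that of the exo meta path lie 0.2 kcal/mol apart, which counts as about the same. The exo meta path and the endo meta path lie too close to name a winner. Between the two exo paths, the barrier in electronic energy above the separated molecules at ωB97M-V/def2-TZVP//B3LYP-D3(BJ)/def2-SVP in the gas phase of the exo meta path lies 5.3 kcal/mol below that of the exo ortho path. Across the two pairings, the barrier in electronic energy above the separated molecules at ωB97M-V/def2-TZVP//B3LYP-D3(BJ)/def2-SVP in the gas phase of the endo ortho path lies 1.8 kcal/mol above that of the exo meta path. The series covers a range of 5.3 kcal/mol between the lowest and the highest value of the barrier in electronic energy above the separated molecules at ωB97M-V/def2-TZVP//B3LYP-D3(BJ)/def2-SVP in the gas phase in the series.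

By bond order is meant the Wiberg bond order in the IAO basis, at B3LYP-D3(BJ)/def2-SVP. With that meaning fixed, we go to the saddle points, where the reacting atoms form a ring of six atoms on each path. Where along the path do they stand? The transition state is central in all four paths.

How far has each new bond come on the meta side? C3-C7 stands at 74% of its change in bond order at the transition state of the endo meta path, and C8-O9 stands at 32% of its change in bond order. C3-C7 stands at 68% of its change in bond order at the transition state of the exo meta path, and C8-O9 stands at 31% of its change in bond order. We ask the same on the ortho side. C8-C7 stands at 62% of its change in bond order at the transition state of the exo ortho path, and C3-O9 stands at 41% of its change in bond order. C8-C7 stands at 64% of its change in bond order at the transition state of the endo ortho path, and C3-O9 stands at 39% of its change in bond order.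

Now we take each pair of bonds as one. On average the two forming bonds stand at 53% of their change in bond order at the transition state of the endo meta path, and on average the two forming bonds stand at 50% of their change in bond order at the transition state of the exo meta path. On average the two forming bonds stand at 51% of their change in bond order at the transition state of the exo ortho path, and on average the two forming bonds stand at 52% of their change in bond order at the transition state of the endo ortho path. Inside a single saddle point, at the transition state of the endo meta path, C8-O9 is less advanced than C3-C7, and C8-C7 is further along than C3-O9 at the transition state of the exo ortho path. Side by side, in rising order of the synchronicity at the transition state: the endo meta path, 0.60, and the exo meta path, 0.63, about the same; the endo ortho path, 0.76, and the exo ortho path, 0.79, about the same.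

What of the products? In rising order of the reaction energy in electronic energy between the separate, relaxed molecules of the two sides at ωB97M-V/def2-TZVP//B3LYP-D3(BJ)/def2-SVP in the gas phase: the endo meta path, -4.3 kcal/mol, and the exo meta path, -4.3 kcal/mol, and the endo ortho path, -3.4 kcal/mol, about the same; the exo ortho path, -2.3 kcal/mol.

For comparison, the calculation also has a 15.2 kcal/mol barrier in electronic energy above the separated molecules at B3LYP-D3(BJ)/def2-SVP in the gas phase on the endo meta path and a 15.1 kcal/mol barrier in electronic energy above the separated molecules at B3LYP-D3(BJ)/def2-SVP in the gas phase on the exo meta path. The ortho paths show a 17.2 kcal/mol barrier in electronic energy above the separated molecules at B3LYP-D3(BJ)/def2-SVP in the gas phase on the endo ortho path and a 19.8 kcal/mol barrier in electronic energy above the separated molecules at B3LYP-D3(BJ)/def2-SVP in the gas phase on the exo ortho path.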